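The reactant `C/[N:2]=[CH:5]/[C:6](OC(F)(F)F)=[CH:4]\[O:7][SiH:3](C)C` bears a dimethylsilyl group on O7, its silicon Si3 also carrying one hydrogen, and a methyl group on N2. The trifluoromethoxy group stands on C6, the middle carbon of the chain N2, C5, C6, C4, O7, and C5 and C4 each carry one hydrogen. The reaction as drawn is `C/[N:2]=[CH:5]/[C:6](OC(F)(F)F)=[CH:4]\[O:7][SiH:3](C)C>>C[N:2](/[CH:5]=[C:6](/OC(F)(F)F)[CH:4]=[O:7])[SiH:3](C)C`. As drawn, from left to right, this step is a 1,5-shift of a silyl group from oxygen to nitrogen.

The reactant has two double bonds in this chain, N2-C5 at the nitrogen end and C6-C4 next to O7. In the step, O7-Si3 breaks and N2-Si3 forms, with silicon keeping its two methyl groups and its hydrogen. N2-C5 drops to a single bond and C5-C6 rises to a double bond, while C6-C4 drops to a single bond and C4-O7 rises to a double bond. In the product `C[N:2](/[CH:5]=[C:6](\[CH:4]=[O:7])OC(F)(F)F)[SiH:3](C)C`, N2 bears the silyl group beside its methyl group and C5, and C4 with O7 forms a formyl group on C6.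

One level throughout, B3LYP-D3(BJ)/def2-SVP, gas phase, geometries and harmonic frequencies included; in this class one molecule passes through the saddle point; each barrier is taken from the reactant at its lowest located minimum. Vibrations keep half a quantum each even at absolute zero: the zero-point energy; its change on the way to the saddle point goes into the barrier. This step's barrier goes from 5.4 kcal/mol in electronic energy to 6.1 kcal/mol with zero-point energy: by +0.7 kcal/mol. Among 65 steps of this class the correction runs from +0.3 kcal/mol to +0.8 kcal/mol in four cases of five, with +0.5 kcal/mol as its median; the step told here lies inside that range. With 0.5 kcal/mol added, the electronic barrier met the barrier with zero-point energy within 0.3 kcal/mol in at least four of five counted steps; the same serves for a further step of the class. Here: 5.9 kcal/mol by the sum, 6.1 kcal/mol by the calculation: 0.2 kcal/mol apart, inside the margin.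

How often such an estimate holds was counted on some computed cases of the class; for further cases it may hold less often.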